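The four-membered ring of the reactant `CC(C)=[C:9]1[O:8][C:5](=O)[C@H:4]1C(=O)C(F)(F)F` holds C4, C5, O8 and C9. C4 carries the trifluoroacetyl group and one hydrogen, C5 is the lactone carbonyl carbon, and O8 joins C5 to C9. C9 also has an exocyclic double bond to a carbon bearing two methyl groups. The reaction as drawn is `CC(C)=[C:9]1[O:8][C:5](=O)[C@H:4]1C(=O)C(F)(F)F>>CC(C)=[C:9]=[O:8].O=C(C(F)(F)F)[CH:4]=[C:5]=O`.

As drawn, from left to right, this step is a [2+2] cycloreversion of a 4-alkylidene beta-lactone to two ketenes.

C4-C9 and C5-O8 break in this step. C4-C5 rises to a double bond and O8-C9 rises to a double bond. The transition state is s-cis: the non-reacting carbonyl group on C4 has its oxygen on the same side of its bond to C4 as the forming double bond C4-C5.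

The forecaster reasoned that opening the four-membered ring would repay only part of the cost of making two ketenes. The reaction should therefore be endothermic. Conjugation between the ketene and the acyl carbonyl should ease the product side. The forecaster expected the adjacent carbonyl to take up negative charge at C4 as C4-C9 stretches. The forecaster pictured a polar stabilised transition state reached before full bond cleavage, and it expected the barrier to lie above the products.

How high is the saddle point? Unless something else is named, an energy here is an electronic energy at ωB97M-V/def2-TZVP on geometries from B3LYP-D3(BJ)/def2-SVP in the gas phase, and a barrier is counted from the reactant at its lowest located minimum. This step has a barrier of 53.9 kcal/mol in electronic energy above the reactant at its lowest located minimum at ωB97M-V/def2-TZVP//B3LYP-D3(BJ)/def2-SVP in the gas phase. The blind forecast of 35.0 kcal/mol for the barrier in electronic energy above the reactant at its lowest located minimum at ωB97M-V/def2-TZVP//B3LYP-D3(BJ)/def2-SVP in the gas phase lies 18.9 kcal/mol under the calculated value.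

Other levels can be applied to the same structures. On the geometries optimised at B3LYP-D3(BJ)/def2-SVP, the saddle point's and those of the minima on both sides, the barrier in electronic energy above the reactant at its lowest located minimum in the gas phase comes to 50.6 kcal/mol at B3LYP-D3(BJ)/def2-SVP, 53.9 kcal/mol at M06-2X/6-311+G(d,p), 56.8 kcal/mol at M06-2X/6-31G(d) and 53.9 kcal/mol at ωB97M-V/def2-TZVP. Taking the geometry's own level as the reference, in electronic energy in the gas phase, the change from B3LYP-D3(BJ)/def2-SVP to M06-2X/6-311+G(d,p)//B3LYP-D3(BJ)/def2-SVP raises the barrier, counted from the reactant at its lowest located minimum, by 3.3 kcal/mol. In electronic energy in the gas phase, the change from B3LYP-D3(BJ)/def2-SVP to M06-2X/6-31G(d)//B3LYP-D3(BJ)/def2-SVP raises the barrier, counted from the reactant at its lowest located minimum, by 6.2 kcal/mol.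

The path ends with a reaction energy in electronic energy between the minima at the two ends of the path at ωB97M-V/def2-TZVP//B3LYP-D3(BJ)/def2-SVP in the gas phase that comes to 16.5 kcal/mol. The same path has a reaction energy in electronic energy between the minima at the two ends of the path at B3LYP-D3(BJ)/def2-SVP in the gas phase that comes to 13.4 kcal/mol. The step also carries a reaction energy in electronic energy between the separate, relaxed molecules of the two sides at ωB97M-V/def2-TZVP//B3LYP-D3(BJ)/def2-SVP in the gas phase that comes to 23.6 kcal/mol. The blind forecast of 22.0 kcal/mol for the reaction energy in electronic energy between the separate, relaxed molecules of the two sides at ωB97M-V/def2-TZVP//B3LYP-D3(BJ)/def2-SVP in the gas phase lies 1.6 kcal/mol under the calculated value and counts as a hit.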